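Which bonds have to be made and broken in `CC(C)(C)[C:6]([CH:3]=[CH2:8])=[CH2:9].N#C[C:7]#[CH:4]>>CC(C)(C)[C:6]1=[CH:3][CH2:8][CH:4]=[C:7](C#N)[CH2:9]1`, and what barrier does this step carry? The step drawn here, read from left to right, is a Diels-Alder reaction with an alkyne as the dienophile. C8-C4 and C9-C7 have to be made, and no bond is drawn as broken. One molecule is a diene whose four-carbon chain runs C8, C3, C6, C9, with the double bonds C8-C3 and C6-C9 joined by the single bond C3-C6. C8 and C9 are its methylene ends, C3 bears one hydrogen, and C6 bears a tert-butyl group. The other molecule is the alkyne, with the triple bond C4-C7; C4 bears one hydrogen and C7 bears a cyano group. C8-C4 forms between one methylene end and the hydrogen-bearing alkyne carbon, and C9-C7 forms between the other end and the cyano-bearing carbon. C8-C3 and C6-C9 each drop to a single bond, C3-C6 rises to a double bond, and C4-C7 drops to a double bond. The product holds a new ring of six carbons, in which C8 and C9 are methylene groups and C6 and C7 each bear their group on a ring double bond. The class here is one where two molecules meet at the saddle point; the barriers stand above the separated molecules, and B3LYP-D3(BJ)/def2-SVP, gas phase, supplied energies, geometries and harmonic frequencies. Zero-point energy is what a molecule's vibrations keep at absolute zero; a barrier takes in its change from starting point to saddle point. With zero-point energy the barrier of this step reads 10.8 kcal/mol, in electronic energy 9.6 kcal/mol: they differ by the correction, +1.2 kcal/mol. A median correction of +1.1 kcal/mol comes from 377 counted steps of the class; the range +0.8 kcal/mol to +1.5 kcal/mol covers four of five; the step told here lies inside that range. With only the electronic barrier of a further step in hand: add 1.1 kcal/mol, keep 0.4 kcal/mol as margin; at least four of five counted steps lay inside. 9.6 kcal/mol plus 1.1 kcal/mol makes 10.7 kcal/mol; computed: 10.8 kcal/mol; the gap, 0.1 kcal/mol, lies inside the margin.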